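Three new bonds are needed to turn `N[C:2](=[O:7])[CH:5]=[CH2:1]` and `C/[CH:6]=[CH:9]\O` into `C[CH:6]1[CH:5]2[C:2](N)([O:7][CH:9]1O)[CH2:1]2`. C6-C5 forms between the two molecules, C9-O7 forms between the amide oxygen and the carbon that bears the hydroxyl group, and C2-C1 forms within the acrylamide itself, so a three-membered ring closes there. The price is paid in double bonds. C5-C1 drops to a single bond, C2-O7 drops to a single bond, and C9-C6 drops to a single bond. The product as drawn is bicyclic, a five-membered ring holding O7 joined to a cyclopropane along the bond between C2 and C5.

At the saddle point the reacting atoms form a ring of six atoms. That structure, and the minima on both sides of it, were optimised at B3LYP-D3(BJ)/def2-SVP in the gas phase; each other level named below is a single point on those geometries.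

For someone planning a synthesis, the first question is plain: how high is the barrier? The next one is how the number reads when another level is applied to the same step. A word on conventions: energies are given in electronic energy at B3LYP-D3(BJ)/def2-SVP in the gas phase, unless something else is named, and a barrier is counted from the separated molecules.

For this closure the calculation finds a barrier of 45.8 kcal/mol in electronic energy above the separated molecules at B3LYP-D3(BJ)/def2-SVP in the gas phase. With the dispersion term left out, the same step has a barrier of 52.9 kcal/mol in electronic energy above the separated molecules at B3LYP/def2-SVP//B3LYP-D3(BJ)/def2-SVP in the gas phase. The third level assigns it a barrier of 51.4 kcal/mol in electronic energy above the separated molecules at ωB97M-V/def2-TZVP//B3LYP-D3(BJ)/def2-SVP in the gas phase.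

What does the dispersion term contribute here? By the computed energies, at B3LYP-D3(BJ)/def2-SVP, in electronic energy, the D3(BJ) dispersion term lowers the barrier, counted from the separated molecules, by 7.1 kcal/mol. As for the third level, in electronic energy in the gas phase, the change from B3LYP-D3(BJ)/def2-SVP to ωB97M-V/def2-TZVP//B3LYP-D3(BJ)/def2-SVP raises the barrier, counted from the separated molecules, by 5.6 kcal/mol.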